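Question: for the boat-shaped rearrangement `CCc1c[cH:9][cH:2][cH:5][c:3]1[O:1][CH2:10][CH:6]=[CH2:8]>>CCC1=C[CH:9]=[CH:2][C@@H:5]([CH2:8][CH:6]=[CH2:10])[C:3]1=[O:1]`, how high is the barrier, and what does that number depend on?

In the reactant `[CH2:8]=[CH:6][CH2:10][O:1][c:3]1[cH:5][cH:2][cH:9]cc1CC` the oxygen O1 sits on ring carbon C3 and carries an allyl chain that runs C10, C6, C8. One ring neighbour of C3 bears the ethyl group. The other neighbour, C5, bears only a hydrogen atom. In the product `[CH2:10]=[CH:6][CH2:8][C@@H:5]1[CH:2]=[CH:9]C=C(CC)[C:3]1=[O:1]` the bond C5-C8 forms and O1-C10 breaks. C3-O1 rises to a double bond, and so does C10-C6, while C6-C8 drops to a single bond. The atoms O1, C3, C5, C8, C6 and C10 make up the six-membered ring of the boat transition state, while C2-C9 lies outside it.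

The forecaster reasoned that the benzene ring gives up its cyclic conjugation on the way to the saddle point, and that this should make the climb costlier than in an open-chain analogue. It reasoned that the ethyl group would give no electronic help. The forecaster expected the boat to cost something extra over a chair. For the reaction energy, the forecaster argued that a strong carbonyl group and a new carbon-carbon single bond should offset the cost of breaking up the benzene ring, and it expected the dienone to lie somewhat above the ether.

For the energies that come now, the level is ωB97M-V/def2-TZVP//B3LYP-D3(BJ)/def2-SVP in the gas phase and the energies are given in electronic energy, unless something else is named; a barrier is counted from the reactant at its lowest located minimum. The saddle point stands at a barrier in electronic energy above the reactant at its lowest located minimum at ωB97M-V/def2-TZVP//B3LYP-D3(BJ)/def2-SVP in the gas phase that comes to 44.1 kcal/mol. On the height of this climb, the blind forecast of 36.0 kcal/mol for the barrier in electronic energy above the reactant at its lowest located minimum at ωB97M-V/def2-TZVP//B3LYP-D3(BJ)/def2-SVP in the gas phase was 8.1 kcal/mol too low. The dienone is reached with a 7.9 kcal/mol reaction energy in electronic energy between the separate, relaxed molecules of the two sides at ωB97M-V/def2-TZVP//B3LYP-D3(BJ)/def2-SVP in the gas phase. The blind forecast of 5.0 kcal/mol for the reaction energy in electronic energy between the separate, relaxed molecules of the two sides at ωB97M-V/def2-TZVP//B3LYP-D3(BJ)/def2-SVP in the gas phase was 2.9 kcal/mol too low.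

The same geometries can be evaluated with other functionals and basis sets: with the saddle point and the minima on both sides kept as optimised at B3LYP-D3(BJ)/def2-SVP, the barrier in electronic energy above the reactant at its lowest located minimum in the gas phase comes to 36.7 kcal/mol at B3LYP-D3(BJ)/def2-SVP, 35.1 kcal/mol at B3LYP-D3(BJ)/6-31G(d), 38.9 kcal/mol at PBE0-D3(BJ)/def2-TZVP, 43.5 kcal/mol at ωB97X-D/def2-TZVP and 44.1 kcal/mol at ωB97M-V/def2-TZVP. Taking the shifts one at a time, set against B3LYP-D3(BJ)/def2-SVP, B3LYP-D3(BJ)/6-31G(d)//B3LYP-D3(BJ)/def2-SVP lowers the barrier, counted from the reactant at its lowest located minimum, by 1.6 kcal/mol, both in electronic energy in the gas phase. Next, set against B3LYP-D3(BJ)/def2-SVP, PBE0-D3(BJ)/def2-TZVP//B3LYP-D3(BJ)/def2-SVP raises the barrier, counted from the reactant at its lowest located minimum, by 2.2 kcal/mol, both in electronic energy in the gas phase. Finally, set against B3LYP-D3(BJ)/def2-SVP, ωB97X-D/def2-TZVP//B3LYP-D3(BJ)/def2-SVP raises the barrier, counted from the reactant at its lowest located minimum, by 6.7 kcal/mol, both in electronic energy in the gas phase.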